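In `Fc1cc(F)cc([C:6]2=[C:8](C(F)(F)F)[C@H:5]3CC[C@@H:9]2[C:4]3=[O:3])c1>>[O+:3]#[C-:4].Fc1cc(F)cc([C:6]2=[CH:9]CC[CH:5]=[C:8]2C(F)(F)F)c1`, the bonds that have to break are C9-C4 and C5-C4, the two links that tie the carbonyl carbon C4 to the ring. C9-C6 rises to a double bond, C8-C5 rises to a double bond, and C6-C8 drops to a single bond, while C4-O3 ends as the bond of carbon monoxide. The trifluoromethyl group stands on C8 and the difluorophenyl group on C6. The ring left behind has six atoms.

As drawn, from left to right, this step is a cheletropic loss of carbon monoxide from a cyclic ketone to a diene.

How high is the saddle point of this step? How far does that number move from one kind of energy to the next? From which point of the path is it counted? Each answer rests on a convention, which has to be fixed before any energy is named. Here the level is ωB97M-V/def2-TZVP//B3LYP-D3(BJ)/def2-SVP in the gas phase and the energies are given in electronic energy, unless something else is named; a barrier is counted from the reactant at its lowest located minimum.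

On that footing, the saddle point stands at a 38.5 kcal/mol barrier in electronic energy above the reactant at its lowest located minimum at ωB97M-V/def2-TZVP//B3LYP-D3(BJ)/def2-SVP in the gas phase. This is the bottom rung of a ladder of energies for one and the same structure. The next rung is a 35.9 kcal/mol barrier in electronic energy with zero-point energy above the reactant at its lowest located minimum at ωB97M-V/def2-TZVP//B3LYP-D3(BJ)/def2-SVP in the gas phase. One rung on stands a 36.3 kcal/mol barrier in enthalpy above the reactant at its lowest located minimum at ωB97M-V/def2-TZVP//B3LYP-D3(BJ)/def2-SVP in the gas phase.

The free energy of activation is the difference in Gibbs free energy between the transition state and the starting minimum, and it is the quantity that enters a rate constant. For this step the calculation has a 35.2 kcal/mol barrier in free energy (harmonic, 1 atm) above the reactant at its lowest located minimum at ωB97M-V/def2-TZVP//B3LYP-D3(BJ)/def2-SVP in the gas phase. Seen as a shift, going from electronic energy to free energy (harmonic, 1 atm) at B3LYP-D3(BJ)/def2-SVP in the gas phase lowers the barrier, counted from the reactant at its lowest located minimum, by 3.3 kcal/mol. The low modes are the next choice, and their treatment brings a 35.4 kcal/mol barrier in free energy (low modes after Grimme, 1 atm) above the reactant at its lowest located minimum at ωB97M-V/def2-TZVP//B3LYP-D3(BJ)/def2-SVP in the gas phase. The standard state is the last choice on the ladder, and its two entries are a 35.2 kcal/mol barrier in free energy (harmonic, 1 M) above the reactant at its lowest located minimum at ωB97M-V/def2-TZVP//B3LYP-D3(BJ)/def2-SVP in the gas phase and a 35.4 kcal/mol barrier in free energy (low modes after Grimme, 1 M) above the reactant at its lowest located minimum at ωB97M-V/def2-TZVP//B3LYP-D3(BJ)/def2-SVP in the gas phase.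

From where, then, does the count start? The step begins from one molecule, and the barriers so far run from its lowest minimum. The end of the path itself offers a starting point of its own, with a 38.5 kcal/mol barrier in electronic energy above the minimum at the reactant end of the path at ωB97M-V/def2-TZVP//B3LYP-D3(BJ)/def2-SVP in the gas phase.

The step ends with a reaction energy in electronic energy between the minima at the two ends of the path at ωB97M-V/def2-TZVP//B3LYP-D3(BJ)/def2-SVP in the gas phase that comes to 5.6 kcal/mol. The geometry level has a reaction energy in electronic energy between the minima at the two ends of the path at B3LYP-D3(BJ)/def2-SVP in the gas phase that comes to 8.5 kcal/mol.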